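The bonds we have to account for stand in this drawing: `c1coc([C:6](/[CH:2]=[CH:5]/COC[CH:8]=[CH2:9])=[CH2:4])c1>>c1coc([C:6]2=[CH:2][C@@H:5]3COC[C@@H:8]3[CH2:9][CH2:4]2)c1`. C5-C8 and C4-C9 are the two new bonds. C5-C2 drops to a single bond, C6-C4 drops to a single bond, C8-C9 drops to a single bond, and C2-C6 rises to a double bond. No bond is lost outright in the drawing. The furan ring on C6 stands unchanged on both sides, and the oxygen chain that links C5 to C8 ends up in a five-membered ring, fused to a new six-membered carbocycle. The step drawn here, read from left to right, is an intramolecular Diels-Alder reaction.

We optimise the saddle point and the minima on both sides at B3LYP-D3(BJ)/def2-SVP in the gas phase, and every other level here is a single point on those geometries. That saddle point has a cis ring fusion. So let us put two questions on the board. How far does the barrier of this one saddle point differ from level to level? And what number does each level give for the reaction energy?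

What follows is electronic energy at B3LYP-D3(BJ)/def2-SVP in the gas phase, with each barrier counted from the reactant at its lowest located minimum, wherever nothing else is named. We begin with the level that keeps the basis set and the name of the functional. Set against B3LYP-D3(BJ)/def2-SVP, B3LYP/def2-SVP//B3LYP-D3(BJ)/def2-SVP raises the barrier, counted from the reactant at its lowest located minimum, by 5.4 kcal/mol; both barriers are in electronic energy in the gas phase. Now we bring in a second functional on the same basis set. Set against B3LYP-D3(BJ)/def2-SVP, ωB97X-D/def2-SVP//B3LYP-D3(BJ)/def2-SVP raises the barrier, counted from the reactant at its lowest located minimum, by 4.1 kcal/mol; both barriers are in electronic energy in the gas phase. Then we walk through the other basis sets on that second functional. Set against B3LYP-D3(BJ)/def2-SVP, ωB97X-D/6-311+G(d,p)//B3LYP-D3(BJ)/def2-SVP raises the barrier, counted from the reactant at its lowest located minimum, by 5.3 kcal/mol; both barriers are in electronic energy in the gas phase. The last entry in this column is the triple-zeta basis set. Set against B3LYP-D3(BJ)/def2-SVP, ωB97X-D/def2-TZVP//B3LYP-D3(BJ)/def2-SVP raises the barrier, counted from the reactant at its lowest located minimum, by 6.1 kcal/mol; both barriers are in electronic energy in the gas phase.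

Now the barriers themselves, in the same order. The calculation hands us a 17.3 kcal/mol barrier at B3LYP-D3(BJ)/def2-SVP in the gas phase, in electronic energy, above the reactant at its lowest located minimum to start with. Next to it we write a 22.7 kcal/mol barrier at B3LYP/def2-SVP//B3LYP-D3(BJ)/def2-SVP in the gas phase, in electronic energy, above the reactant at its lowest located minimum. Then comes a 21.4 kcal/mol barrier at ωB97X-D/def2-SVP//B3LYP-D3(BJ)/def2-SVP in the gas phase, in electronic energy, above the reactant at its lowest located minimum. The following line on the board carries a 22.6 kcal/mol barrier at ωB97X-D/6-311+G(d,p)//B3LYP-D3(BJ)/def2-SVP in the gas phase, in electronic energy, above the reactant at its lowest located minimum. The column closes with a 23.4 kcal/mol barrier at ωB97X-D/def2-TZVP//B3LYP-D3(BJ)/def2-SVP in the gas phase, in electronic energy, above the reactant at its lowest located minimum.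

Now we turn to the product end of the path and keep the order of levels. The step as drawn comes out with a -42.0 kcal/mol reaction energy at B3LYP-D3(BJ)/def2-SVP in the gas phase, in electronic energy, between the reactant and the product, each at its lowest located minimum. Beside it we put a -38.3 kcal/mol reaction energy at B3LYP/def2-SVP//B3LYP-D3(BJ)/def2-SVP in the gas phase, in electronic energy, between the reactant and the product, each at its lowest located minimum. The next line holds a -50.0 kcal/mol reaction energy at ωB97X-D/def2-SVP//B3LYP-D3(BJ)/def2-SVP in the gas phase, in electronic energy, between the reactant and the product, each at its lowest located minimum. Then we write a -45.4 kcal/mol reaction energy at ωB97X-D/6-311+G(d,p)//B3LYP-D3(BJ)/def2-SVP in the gas phase, in electronic energy, between the reactant and the product, each at its lowest located minimum. The board ends with a -44.5 kcal/mol reaction energy at ωB97X-D/def2-TZVP//B3LYP-D3(BJ)/def2-SVP in the gas phase, in electronic energy, between the reactant and the product, each at its lowest located minimum.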